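In `CC(C)(C)O[C:1](/[CH:5]=[CH:6]\[CH:3]=[CH2:8])=[CH2:2]>>CC(C)(C)O[C:1]1=[CH:5][CH:6]=[CH:3][CH2:8][CH2:2]1`, a tert-butoxy group is bonded through its oxygen to C1, and this group is the only substituent other than hydrogen on the six reacting carbons. The step drawn here, read from left to right, is a 6 pi electrocyclic ring closure. The tert-butoxy group consists of a quaternary carbon carrying three methyl groups, and the oxygen links that carbon to C1. The reactant is an open chain of six carbons, running C2, C1, C5, C6, C3, C8. It carries three carbon-carbon double bonds, C1-C2, C6-C5 and C8-C3, and these are linked by the single bonds C5-C1 and C3-C6. The oxygen and the C1-C2 double bond make up an enol ether. C1 bears the oxygen and no hydrogen; C5, C6 and C3 each bear one hydrogen; C2 and C8 are the two methylene ends of the chain. The middle double bond, C6-C5, is drawn cis: C1 on C5 and C3 on C6 stand on the same side of it.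

The two methylene ends become bonded to each other: C8-C2 forms. In the same step, C1-C2 drops to a single bond, C6-C5 drops to a single bond and C8-C3 drops to a single bond, while C5-C1 rises to a double bond and C3-C6 rises to a double bond. No bond breaks and no atom leaves, so reactant and product are isomers. The carbon-oxygen bond on C1 stands unchanged on both sides of the drawn reaction. The product `CC(C)(C)O[C:1]1=[CH:5][CH:6]=[CH:3][CH2:8][CH2:2]1` is a cyclohexadiene: what is new in it is one ring of six carbons, with C2 and C8 as neighbouring ring methylene groups and the tert-butoxy group on the C1-C5 double bond.

In this class one molecule passes through the saddle point; level, geometries and harmonic frequencies: B3LYP-D3(BJ)/def2-SVP; an ideal gas, 298.15 K, 1 atm; barriers count from the reactant at its lowest located minimum. Added here are the changes in zero-point energy and thermal enthalpy and the entropy term, which is minus the temperature times the change in entropy. In electronic energy 27.3 kcal/mol, in free energy 28.1 kcal/mol: this reaction's correction comes to +0.8 kcal/mol. By itself the entropy term is +1.8 kcal/mol: on one molecule's way to the saddle point, translation and nearly all rotation stay as they were. 173 reactions of the class are counted: their median correction is +0.8 kcal/mol, and four of five run from 0.0 kcal/mol to +1.3 kcal/mol; here it lies inside that range. For a further reaction of the class: its electronic barrier plus 0.8 kcal/mol, margin 0.8 kcal/mol: enough in at least four of five counted reactions. For this reaction the sum is 28.1 kcal/mol, the computed barrier 28.1 kcal/mol: a gap of 0.0 kcal/mol, inside the margin.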